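Look at the groups around the reacting atoms in the reaction as drawn: `COc1cccc([C:6]2=[CH:3][CH2:7]O[CH2:9]2)c1>>COc1cccc(-[c:6]2[cH:3][cH:7]o[cH:9]2)c1.[H][H]`. The step drawn here, read from left to right, is a loss of dihydrogen from a five-membered ring (a 1,4-elimination across the ring). What sits at those atoms? On the left you have a dihydrofuran ring with a methoxyphenyl group on C6, its methoxy group standing meta to the bond to C6. The ring oxygen stands between C7 and C9. These are both ring methylene carbons, each bearing two hydrogens: H7 is one of the pair on C7, and H9 is one of the pair on C9. Which neighbours do they have? C7 is bonded to C3, a ring carbon with one hydrogen, and C9 is bonded to C6, the carbon with the methoxyphenyl group. C3 and C6 share the ring's one double bond. What stands on the right? You get two molecules: a furan with the methoxyphenyl group on C6, and dihydrogen. Which bonds are gone? H7-C7 and C9-H9 break. Which bond is new? H7-H9 forms. And inside the ring? C7-C3 rises to a double bond, C6-C9 rises to a double bond, and C3-C6 drops to a single bond. Only the level of the energy changes: the geometries are those of B3LYP-D3(BJ)/def2-SVP; the energies are electronic, in the gas phase; a reaction energy is the difference between the separate, relaxed molecules of the two sides. This step's reaction energy reads 12.3 kcal/mol at B3LYP/def2-SVP and 13.8 kcal/mol at B3LYP-D3(BJ)/def2-SVP: a shift of +1.5 kcal/mol. Among the 210 steps counted for this class, the median shift is +1.7 kcal/mol, with eight of ten between +1.4 kcal/mol and +2.1 kcal/mol; this step, one of those counted, lies inside that span. On a further step of the class, add 1.7 kcal/mol to the value at B3LYP/def2-SVP, and the result estimates its reaction energy at B3LYP-D3(BJ)/def2-SVP, with a margin of 0.4 kcal/mol, that span's farthest reach from its median; such a margin covers the move from one level to the other and says nothing of the error left at the second. This step by the rule: 12.3 kcal/mol plus 1.7 kcal/mol comes to 14.0 kcal/mol, where B3LYP-D3(BJ)/def2-SVP gives 13.8 kcal/mol, a gap of 0.2 kcal/mol, inside the margin.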